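The forecaster thought of the small ring at once. I write the drawing down: `C[C:8]1(C)[C:6](=O)[O:4][C@@H:1]1c1ccccc1F>>C[C:8](C)=[CH:1]c1ccccc1F.O=[C:6]=[O:4]`. As drawn, from left to right, this step is a loss of carbon dioxide from a beta-lactone ([2+2] cycloreversion to an alkene).

I read the left side atom by atom. The reactant holds a four-membered ring. Its atoms are C1, O4, C6 and C8, in that order around the ring. C1 is bonded to O4, to C8, to one hydrogen and to an aryl ring. That aryl ring has a fluorine on the carbon next to the point of attachment. C8 is bonded to C1, to C6 and to two methyl groups, so it has no hydrogen. C6 carries a carbonyl oxygen and is bonded to the ring oxygen O4.

Now the right side. C8 and C1 are joined by a double bond. The two methyl groups stay on C8, and the aryl ring stays on C1. The stereocentre at C1 is gone. C6 and O4 have left as carbon dioxide, together with the carbonyl oxygen.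

So I can fix the bookkeeping. Two ring bonds must break, C8-C6 and C1-O4. C8-C1 rises to a double bond. O4-C6 rises to a double bond as well. That much is plain from the drawing, and I commit to it.

The rest of this first part is the forecaster's reasoning, and I follow it step by step. The forecaster expected C1 to take up positive charge as C1-O4 stretched. It reasoned that the aryl ring would spread that charge. It judged that the fluorine would leave this help in place. The forecaster thought the two methyl groups on C8 would do little for their end of the ring. On this reasoning, C1-O4 should be largely broken at the saddle point. C8-C6 should be stretched to a lesser degree.

Next the forecaster turned to the height of the climb. The forecaster reasoned that the small ring and the very stable gas would ease the barrier. It reasoned that breaking two bonds would still cost energy. The forecaster mistook stable fragments for a sign of a later transition state, when by Hammond's postulate they favour an earlier one, and concluded that they and so much bond cleavage would put the transition state past the midpoint. It judged that position late.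

I stop there and go to the calculation. I have three questions to settle, in this order: the lengths, the progress of the bonds, the energy. I begin with the shape of the path. The path has a single stage.

So there is one saddle point to inspect. I take C8-C6 now. The calculation gives a C8-C6 distance of 1.53 Å at the reactant end of the path and a C8-C6 distance of 1.73 Å at the transition state. The forecast of 1.95 Å for C8-C6 is 0.22 Å longer than the calculated value.

I move to the other ring bond. The optimised structures have a C1-O4 distance of 1.46 Å at the reactant end of the path and a C1-O4 distance of 2.24 Å at the transition state. The forecast of 2.10 Å for C1-O4 is 0.14 Å shorter than the calculated value and counts as a hit.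

Lengths alone leave my second question open. How far has each bond come? By bond order is meant the Wiberg bond order in the IAO basis, by charge the IAO charge, at B3LYP-D3(BJ)/def2-SVP. The two ring bonds that break carry a C8-C6 bond order of 0.60 at the transition state and a C1-O4 bond order of 0.16. On the other pair I find a C8-C1 bond order of 1.18 and an O4-C6 bond order of 1.49.

I convert the breaking pair into progress. C8-C6 has made 34% of its change in bond order. C1-O4 has made 82% of its change in bond order. The two breaking bonds have made 58% of their change in bond order on average. Beside these I write down a synchronicity of 0.59 at the transition state. The blind forecast that the transition state would be late does not hold: the transition state is central. Along the path C8-C6 lags behind C1-O4.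

That leaves the energy, my third question. What follows is electronic energy at PBE0-D3(BJ)/def2-TZVP on geometries from B3LYP-D3(BJ)/def2-SVP in the gas phase wherever nothing else is named, with each barrier counted from the minimum at the reactant end of the path. I begin with the two ends of the path, and there I note a -11.1 kcal/mol reaction energy in electronic energy between the minima at the two ends of the path at PBE0-D3(BJ)/def2-TZVP//B3LYP-D3(BJ)/def2-SVP in the gas phase. Now the climb to the saddle point. On the geometries optimised at B3LYP-D3(BJ)/def2-SVP, the saddle point's and those of the minima on both sides, the barrier in electronic energy above the minimum at the reactant end of the path in the gas phase comes to 38.5 kcal/mol at B3LYP-D3(BJ)/def2-SVP, 45.9 kcal/mol at M06-2X/6-311+G(d,p), 48.1 kcal/mol at M06-2X/6-31G(d), 45.9 kcal/mol at M06-2X/def2-TZVP and 41.2 kcal/mol at PBE0-D3(BJ)/def2-TZVP. The blind forecast of 34.0 kcal/mol for the barrier in electronic energy above the minimum at the reactant end of the path at PBE0-D3(BJ)/def2-TZVP//B3LYP-D3(BJ)/def2-SVP in the gas phase lies 7.2 kcal/mol under the calculated value.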